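Let us begin with what the forecaster could see and what it could not. It had the structures, the bonds that change, the level and the medium. It had no energy, no length and no bond order from the calculation. We put on the board what it had: `CC(=O)/[CH:6]=[N+:4](\C)[CH2-:5].COB(OC)[C:8]#[CH:9]>>COB(OC)[C:8]1=[CH:9][C@@H:6](C(C)=O)[N:4](C)[CH2:5]1`. The step drawn here, read from left to right, is a 1,3-dipolar cycloaddition of an azomethine ylide to an alkyne. Partner A is `[CH2-:5]/[N+:4](C)=[CH:6]/C(C)=O`, which bears N4, C5 and C6, and partner B is `[CH:9]#[C:8]B(OC)OC`, which bears C8 and C9.

Let us read the drawing slowly. Partner A carries a negative charge on C5 and a positive charge on N4, N4 bears a methyl group, and C6 bears the acetyl group. Partner B carries the boron group on C8, and C9 is the terminal carbon of the triple bond. Two bonds form, C6-C9 and C5-C8, and none breaks. The product is drawn as a ring of five atoms, with the boron group on its double bond.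

The forecaster reasoned, probably mistakenly, that C5 should be the more nucleophilic end of the dipole, a bare carbon with no group to stabilise it; in an acyl-stabilised ylide the more nucleophilic end is usually the enolate-like carbon, here C6. It reasoned that the acetyl group on C6 would drain charge into the carbonyl. The forecaster argued, mistakenly, that the empty p orbital on boron should make C8 the electrophilic end of the triple bond, when such a π acceptor in fact makes the far carbon, C9, the electrophilic one. From the forecaster's pairing one would expect C5-C8 to be the shorter forming bond at the transition state, and C6-C9 should stay the longer one. The forecaster judged that a small frontier gap should keep the barrier down, and that the acetyl group should temper the dipole a little. It reasoned that a strongly exothermic step should push the transition state toward the reactant side, so that it would be early.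

From here on we read the calculation, and energies are given in electronic energy at ωB97M-V/def2-TZVP//B3LYP-D3(BJ)/def2-SVP in the gas phase and a barrier is counted from the complex of the two partners, unless something else is named. Over the whole step, the calculation gives a reaction energy of -58.6 kcal/mol in electronic energy between the minima at the two ends of the path at ωB97M-V/def2-TZVP//B3LYP-D3(BJ)/def2-SVP in the gas phase. The climb in the computed profile is a barrier that comes to 6.4 kcal/mol in electronic energy above the complex of the two partners at ωB97M-V/def2-TZVP//B3LYP-D3(BJ)/def2-SVP in the gas phase. The blind forecast of 9.0 kcal/mol for the barrier in electronic energy above the complex of the two partners at ωB97M-V/def2-TZVP//B3LYP-D3(BJ)/def2-SVP in the gas phase was 2.6 kcal/mol too high. What does reaching the saddle point cost each partner? The electronic distortion energy of partner A at B3LYP-D3(BJ)/def2-SVP in the gas phase, 9.3 kcal/mol, is larger than that of partner B, 7.1 kcal/mol. Their contact with each other comes to an electronic interaction energy of -19.2 kcal/mol between the two distorted partners at the transition state at B3LYP-D3(BJ)/def2-SVP in the gas phase.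

Now the geometry. The optimised structure has C6-C9 measuring 2.22 Å at the transition state. The forecast of 2.60 Å for C6-C9 was 0.38 Å too long. Turning to the bond at C8, we read C5-C8 measuring 2.44 Å. The forecast of 2.25 Å for C5-C8 was 0.19 Å too short. For scale, the closed ring has C6-C9 measuring 1.51 Å at the product end of the path and C5-C8 measuring 1.53 Å.

Next we look at the electrons in these bonds. Here the charges are IAO charges and the bond orders are of Wiberg's kind, in the IAO basis, at B3LYP-D3(BJ)/def2-SVP. The saddle point carries a bond order of 0.33 for C6-C9 at the transition state and a bond order of 0.23 for C5-C8. Beside them stand a bond order of 2.50 for C9-C8 and a bond order of 1.41 for C5-N4. C6-C9 has made 31% of its change in bond order, and C5-C8 has made 21% of its change in bond order. On average the two forming bonds stand at 26% of their change in bond order, with a synchronicity of 0.82 at the transition state. Along the path the bonds change in one stage. On the look of the saddle point, the blind forecast that the transition state would be early holds: the transition state is early.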